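`C[C:5](=O)[O:2]/[C:4](C)=[CH:9]\[C:1](c1ccc(F)cc1)=[O:3]`

C5 is the carbonyl carbon of an acetyl group, and it sits on O2. O2 stands on C4, which also bears a methyl group and is double-bonded to C9. C9 carries one hydrogen and joins C1, which bears a phenyl ring with fluorine at the para position and the carbonyl oxygen O3. The step as drawn is `C[C:5](=O)[O:2]/[C:4](C)=[CH:9]\[C:1](c1ccc(F)cc1)=[O:3]>>C[C:5](=O)[O:3]/[C:1](c1ccc(F)cc1)=[CH:9]\[C:4](C)=[O:2]`.

The step drawn here, read from left to right, is a 1,5-shift of an acyl group between the two oxygens of an enol ester of a 1,3-dicarbonyl compound.

In the same step O3-C5 forms and O2-C5 breaks. On the drawn structures, C1-C9 rises to a double bond and C4-O2 rises to a double bond, while O3-C1 drops to a single bond and C9-C4 drops to a single bond. The saddle point and the minima on both sides were optimised at B3LYP-D3(BJ)/def2-SVP in the gas phase. Every other level here is a single point on those structures. That leaves three questions. How high is the barrier at each level? What reaction energy does each level give? How far does each level stand from the geometry's own?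

Take the barrier. Barriers are counted from the reactant at its lowest located minimum; unless something else is named they are given in electronic energy, in the gas phase, at B3LYP-D3(BJ)/def2-SVP. The optimised saddle point carries a 12.0 kcal/mol barrier in electronic energy above the reactant at its lowest located minimum at B3LYP-D3(BJ)/def2-SVP in the gas phase. With the second basis set of that name, the same structures show an 11.7 kcal/mol barrier in electronic energy above the reactant at its lowest located minimum at B3LYP-D3(BJ)/def2-TZVP//B3LYP-D3(BJ)/def2-SVP in the gas phase. A further single point returns an 11.5 kcal/mol barrier in electronic energy above the reactant at its lowest located minimum at B3LYP/6-31G(d)//B3LYP-D3(BJ)/def2-SVP in the gas phase. Two levels remain, and they belong together by name. One of them yields a 15.6 kcal/mol barrier in electronic energy above the reactant at its lowest located minimum at M06-2X/6-31G(d)//B3LYP-D3(BJ)/def2-SVP in the gas phase. Its partner yields a 15.4 kcal/mol barrier in electronic energy above the reactant at its lowest located minimum at M06-2X/6-311+G(d,p)//B3LYP-D3(BJ)/def2-SVP in the gas phase.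

What separates the two ends of the step? The product has the acetyl group on O3, on the carbon that bears the fluorinated ring, and C4 with its methyl group has become a ketone carbon. Taken in the same order, the geometry's own level shows a reaction energy in electronic energy between the separate, relaxed molecules of the two sides at B3LYP-D3(BJ)/def2-SVP in the gas phase that comes to 0.5 kcal/mol. The next level in line has a reaction energy in electronic energy between the separate, relaxed molecules of the two sides at B3LYP-D3(BJ)/def2-TZVP//B3LYP-D3(BJ)/def2-SVP in the gas phase that comes to 0.0 kcal/mol. The one after it shows a reaction energy in electronic energy between the separate, relaxed molecules of the two sides at B3LYP/6-31G(d)//B3LYP-D3(BJ)/def2-SVP in the gas phase that comes to 0.7 kcal/mol. The pair that closes the line begins with a reaction energy in electronic energy between the separate, relaxed molecules of the two sides at M06-2X/6-31G(d)//B3LYP-D3(BJ)/def2-SVP in the gas phase that comes to 0.5 kcal/mol. Its second member has a reaction energy in electronic energy between the separate, relaxed molecules of the two sides at M06-2X/6-311+G(d,p)//B3LYP-D3(BJ)/def2-SVP in the gas phase that comes to 0.3 kcal/mol.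

How far, then, does each barrier stand from the one at the geometry's own level? The order of the levels stays as it was. Going from B3LYP-D3(BJ)/def2-SVP to B3LYP-D3(BJ)/def2-TZVP//B3LYP-D3(BJ)/def2-SVP, in electronic energy in the gas phase, moves the barrier, counted from the reactant at its lowest located minimum, by 0.3 kcal/mol, which counts as about the same. For the next level in line, going from B3LYP-D3(BJ)/def2-SVP to B3LYP/6-31G(d)//B3LYP-D3(BJ)/def2-SVP, in electronic energy in the gas phase, moves the barrier, counted from the reactant at its lowest located minimum, by 0.5 kcal/mol, which counts as about the same. Then comes the pair that closes the line. Going from B3LYP-D3(BJ)/def2-SVP to M06-2X/6-31G(d)//B3LYP-D3(BJ)/def2-SVP, in electronic energy in the gas phase, raises the barrier, counted from the reactant at its lowest located minimum, by 3.6 kcal/mol. For its second member, going from B3LYP-D3(BJ)/def2-SVP to M06-2X/6-311+G(d,p)//B3LYP-D3(BJ)/def2-SVP, in electronic energy in the gas phase, raises the barrier, counted from the reactant at its lowest located minimum, by 3.5 kcal/mol.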